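`CCC(=O)C[C@@:6]1([O:2]C)[N:3]=[N:1]1`

C6-N3 and C6-N1 are the two bonds that have to break in `CCC(=O)C[C@@:6]1([O:2]C)[N:3]=[N:1]1>>CCC(=O)C[C:6][O:2]C.[N:3]#[N:1]`. As drawn, from left to right, this step is a loss of dinitrogen from a diazirine to a carbene.

What has to be made? No bond forms between atoms that start apart. N3 and N1 are already joined in the ring, and N3-N1 rises from the double bond drawn there to a triple bond.

What is the reactant? `CCC(=O)C[C:6]1([O:2]C)[N:3]=[N:1]1` is a single neutral molecule with a three-membered ring of C6, N3 and N1. The two nitrogens carry nothing beyond their ring bonds. C6 is the only ring carbon, and it has four bonds and no hydrogen: one to each nitrogen, one to O2 of a methoxy group and one to a methylene carbon of the side chain. That methylene carbon is bonded to a ketone carbonyl carbon, whose other side carries an ethyl group.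

Which groups stand outside the bonds that are drawn as changing? O2 is on C6 on both sides of the arrow, drawn with a single bond each time, and its methyl group remains on it. The ketone, the ethyl group and the methylene link hold no labelled atom and are drawn alike in reactant and product.

What comes out? One molecule gives two. N3 and N1 leave as dinitrogen, `N#N`, and the organic product is `CCC(=O)C[C:6][O:2]C`, in which C6 is out of any ring and has only two bonds, to O2 and to the methylene carbon.

Counted from the reactant at its lowest located minimum: electronic energies, gas phase, geometries from B3LYP-D3(BJ)/def2-SVP throughout. At B3LYP-D3(BJ)/def2-SVP this step's barrier is 27.1 kcal/mol, at ωB97M-V/def2-TZVP 29.2 kcal/mol: a move by +2.1 kcal/mol. Eight of ten of the 53 steps of its class computed alike show a move between -0.2 kcal/mol and +2.6 kcal/mol, with a median of +1.5 kcal/mol: this step lies inside that span. What to allow for on a next step of this class computed alike: 1.7 kcal/mol around the barrier at B3LYP-D3(BJ)/def2-SVP with the class's median added, as in eight of ten or more of these steps. For this step the sum is 28.6 kcal/mol and the barrier at ωB97M-V/def2-TZVP 29.2 kcal/mol: 0.6 kcal/mol apart, within the allowance; with nothing added the two barriers lie 2.1 kcal/mol apart; this step is one of the 53 steps counted.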